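I look at the drawing: `c1(ccccc1N([C:5](=[O:1])[O:2][C:8]([CH3:4])(C)C)C(N1CCc2c(sc(c2C(=O)N)NC(c2ccccc2C(F)(F)F)=O)C1)=S)Cl>>[CH2:4]=[C:8](C)C.c1(c(C(=O)N)c2c(s1)CN(C(N(c1c(cccc1)Cl)[C:5]([OH:1])=[O:2])=S)CC2)NC(c1ccccc1C(F)(F)F)=O`.

The forecaster thought of one concerted, cyclic act. The drawing shows a loss of isobutene from a tert-butyl carbamate.

I read the structures next. C8 carries two methyl groups and C4. O2 joins C8 to C5. C5 bears O1 as its carbonyl oxygen, and it bears a nitrogen. That nitrogen also carries a thiocarbonyl group and an ortho-chlorophenyl ring. O1-H4 forms. C8-O2 and C4-H4 break. C5-O1 becomes a single bond, O2-C5 rises to a double bond, and C8-C4 turns into a double bond.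

Now the forecaster's reasoning. The forecaster reasoned that C8-O2 would run well ahead of the proton transfer. It expected an ion-pair flavour, with a carbocation-like C8 over a carboxylate-like unit. The forecaster reasoned that the three alkyl substituents on C8 should stabilise the developing positive charge. The forecaster judged that the nitrogen on C5 would give little electron density to the carbonyl. This should help the departing fragment and loosen C8-O2. O1 should also be a weaker base toward H4. The forecaster concluded that the first effect would win modestly. It expected a barrier slightly below that of an ordinary carbamate. It expected no stabilisation of charge separation in the gas phase. The forecaster expected C8-O2 to be stretched far beyond its normal length, reflecting advanced ionisation. The forecaster pictured H4 in mid-transfer, nearer to carbon or about evenly shared.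

Now the calculation. The origin of energies and coordinates is a neural network potential named OrbMol v2. The potential was built to copy ωB97M-V in def2-TZVPD. Each electronic energy includes a correction from a small network trained on similar steps at the potential's target DFT level. Counting starts at the minimum at the start of the path, in gas-phase electronic energy.

How high is the barrier? The computation gives a 41.2 kcal/mol barrier. The blind guess of 37.0 kcal/mol for the barrier ended up 4.2 kcal/mol too low. A single starting conformer underlies the barrier.

I write the energy of the whole step down too. Next comes an 11.8 kcal/mol reaction energy between the path's two minima, the products staying together as one complex.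

I move to the bonds. Wiberg bond orders were computed with GFN2-xTB. Around C5, the saddle point has a bond order of 1.40 for C5-O1 at the saddle point and a bond order of 1.49 for O2-C5. Between the two alkene carbons I note a bond order of 1.37 for C8-C4.

Now the bond that forms. I find a bond order of 0.26 for O1-H4 and an O1-H4 distance of 1.42 Å in the transition structure. For comparison I take an O1-H4 distance of 0.98 Å in the path's last minimum.

Now the carbon-oxygen bond that breaks. I find a bond order of 0.17 for C8-O2 in the transition state. I write down a C8-O2 distance of 1.47 Å at the reactant end of the path and a C8-O2 distance of 2.23 Å at the transition state. The forecast of 2.30 Å for C8-O2 turned out 0.07 Å too long.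

I turn to the carbon-hydrogen bond that breaks. The saddle point carries a bond order of 0.55 for C4-H4. The structures hold a C4-H4 distance of 1.09 Å at the path's reactant end and a C4-H4 distance of 1.24 Å at the transition state. The forecast of 1.27 Å for C4-H4 proved 0.03 Å too long. The electronic energies include no zero-point energy, while a hydrogen moves in this step.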